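Notes to self. What the forecaster could see: the structures and which bonds change. What it could not see: any number from the calculation.

The reaction as drawn, reactant side on the left: `O=C1[C@H]2[C@H]([C@@](C(=O)/C=C\O)(C)C(=C1O)[C@@H](CCCCCC)C)[C@@H](O)C[C@H:7](C)[C@H:4]2[O:8][C:2](=[O:3])C>>C(CCC[C@@H](C)C1=C(C(=O)[C@@H]2[CH:4]=[C:7](C[C@@H]([C@H]2[C@@]1(C(/C=C\O)=O)C)O)C)O)CC.[OH:3][C:2](C)=[O:8]`.

The reaction is a loss of acetic acid from an acetate.

Reading the drawing: in the reactant, C4 is a ring carbon carrying the acetate through O8, and C2 is the acetate's carbonyl carbon with O3 as its carbonyl oxygen. The ring neighbour C7 bears a methyl group and H7. In the products the ring has a C4-C7 double bond, and the former H7 sits on O3 in acetic acid. So O3-H7 forms, C4-O8 breaks and C7-H7 breaks. C2-O3 becomes single, O8-C2 turns into a double bond, and C4-C7 turns into a double bond.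

The forecaster pictured a concerted cyclic step with O3 taking H7 from C7 during the loss of C4-O8. It reasoned that charged intermediates would be unavailable in the gas phase. The forecaster expected a polarized transition state with partial positive charge on C4 and partial negative charge on the departing acetate. The forecaster thought a secondary carbon at C4 should stabilize that positive charge only moderately, and it expected the nearby ketone carbon to disfavor the charge a little. The methyl group on C7 was expected to help slightly through a more substituted alkene. The forecaster assumed that the cyclic transition state would freeze only a few rotations; it reasoned that the free energy barrier should lie close to the enthalpy barrier. For the hydrogen, the forecaster expected H7 to sit about as far from C7 as from O3. It reasoned that the transfer would be fairly advanced because the acetate oxygen would become strongly basic with the breaking of C4-O8.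

Now the calculation's side.

Both energies and geometries were produced by OrbMol v2, a neural network potential. The potential was fitted to ωB97M-V in def2-TZVPD. A small network taught on like steps at the potential's target DFT level adjusted the electronic energies and left the geometries unchanged.

One convention covers all the energies below: the zero is the path's first minimum, in gas-phase free energy (low modes after Grimme, at 298 K and 1 atm).

The energy balance of the step is a 3.1 kcal/mol reaction energy from the first minimum to the last, the products staying together as one complex. The calculation shows a 45.5 kcal/mol barrier. The blind guess of 44.0 kcal/mol for the barrier lay 1.5 kcal/mol too low. One initial conformer underlies the barrier.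

Now the geometry, beginning at the acetate's link to the ring. The optimised structures have C4-O8 at 1.44 Å at the reactant end of the path and C4-O8 measuring 2.06 Å in the transition state.

GFN2-xTB gave the bond orders, of Wiberg's kind. The acetate unit shows a bond order of 1.45 for C2-O3 in the transition state and a bond order of 1.45 for O8-C2. Around C4 there are a bond order of 1.33 for C4-C7 and a bond order of 0.30 for C4-O8. H7 comes with a bond order of 0.52 for C7-H7 and a bond order of 0.27 for O3-H7.

Lengths at the hydrogen, carbon side: the computation gives a C7-H7 length of 1.09 Å in the path's first minimum and C7-H7 measuring 1.25 Å in the transition state. The guess of 1.31 Å for C7-H7 turned out 0.06 Å too long.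

On the oxygen side the structures give O3-H7 of length 1.43 Å in the transition structure and O3-H7 measuring 0.98 Å at the path's product end. The blind guess of 1.30 Å for O3-H7 in the transition state turned out 0.13 Å too short. The thermal terms were taken from the uncorrected potential.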